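The forecaster pictured an exchange of two neighbours: in `C[C@@:6](O)([N:2](O)O)[CH2:3][OH:9]` the dihydroxyamino nitrogen N2 stands on C6 and the hydroxyl oxygen O9 on C3, and in `C[C:6](O)([OH:9])[CH2:3][N:2](O)O` each stands on the other carbon. The forecaster reasoned that both migrating atoms would have to bridge the bond between C3 and C6 at the same moment. It reasoned that no intermediate would be there to relieve the exchange, and that two old sigma bonds would be partly given up while the two new ones were only partly made. The forecaster thought that the hydroxyl and methyl groups on C6 could steady some positive character there, and that the lone pairs of O9 could help that oxygen to bridge. The nitrogen was thought to be a poor migrating group, since its lone pair should already be claimed by its two oxygen neighbours. The forecaster concluded that the barrier should be that of a sigma-bond exchange made in a single act. The forecaster judged that the two ends of the step should differ little in energy and that the exchange should look alike from both sides, so that the saddle point should lie midway. It expected C3-N2 and C3-O9 to be stretched to similar lengths there, and it reasoned that the bond to nitrogen should be the longer of the two since such a bond is longer by nature.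

Read from the drawn structures, C6-N2 and C3-O9 break, C3-N2 and C6-O9 form, and the reacting atoms N2, C3, O9 and C6 close a ring of four atoms at the transition state. The geometry comes before any energy. In the reactant the optimised structure has C6-N2 at 1.48 Å at the reactant end of the path and C3-O9 at 1.41 Å. At the saddle point the new bond to nitrogen is found as C3-N2 at 2.21 Å at the transition state. The forecast of 2.05 Å for C3-N2 is 0.16 Å shorter than the calculated value. The oxygen that leaves the same carbon is found with C3-O9 at 1.73 Å. For this breaking bond, the forecast of 1.95 Å for C3-O9 is 0.22 Å longer than the calculated value. The other two distances of the ring are C6-O9 at 1.97 Å and C6-N2 at 2.62 Å. The motion across the saddle point has a single imaginary frequency of 633i cm-1; of the stretching of the four forming and breaking bonds in the imaginary mode, C3-N2 makes up 44%, and of the stretching of the four forming and breaking bonds in the imaginary mode, C3-O9 makes up 46%.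

How far has each bond come at this point? A convention is needed: by bond order is meant the Wiberg bond order in the IAO basis, by charge the IAO charge, at B3LYP-D3(BJ)/def2-SVP. On this scale C6-N2 has made 96% of its change in bond order at the transition state, whereas C3-O9 has made 46% of its change in bond order. For the two forming bonds, C3-N2 has made 29% of its change in bond order and C6-O9 has made 31% of its change in bond order. Along the path itself, along the path C6-N2 changes before C3-N2, and along the path C3-N2 and C6-O9 change together. The charges give a further view of the nitrogen and the carbon it leaves. The nitrogen goes from N2 with a charge of 0.05 e at the reactant end of the path to N2 with a charge of -0.23 e at the transition state. The carbon goes from C6 with a charge of 0.30 e at the reactant end of the path to C6 with a charge of 0.44 e at the transition state. Over the whole ring, the four forming and breaking bonds have made 50% of their change in bond order on average. As to where the saddle point lies, the blind forecast that the transition state would be central holds: the saddle point is central.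

What remains is the height of the path. For everything that follows, energies are given in electronic energy at ωB97M-V/def2-TZVP//B3LYP-D3(BJ)/def2-SVP in the gas phase, unless something else is named, and a barrier is counted from the minimum at the reactant end of the path. The two ends are separated by a reaction energy of -4.0 kcal/mol in electronic energy between the minima at the two ends of the path at ωB97M-V/def2-TZVP//B3LYP-D3(BJ)/def2-SVP in the gas phase. At this level the two ends lie somewhat further apart in energy than the forecaster expected. On the geometry's own method the calculation gives a barrier of 75.8 kcal/mol in electronic energy above the minimum at the reactant end of the path at B3LYP-D3(BJ)/def2-SVP in the gas phase. A second functional yields a barrier of 85.4 kcal/mol in electronic energy above the minimum at the reactant end of the path at M06-2X/def2-TZVP//B3LYP-D3(BJ)/def2-SVP in the gas phase. The reference method returns a barrier of 81.4 kcal/mol in electronic energy above the minimum at the reactant end of the path at ωB97M-V/def2-TZVP//B3LYP-D3(BJ)/def2-SVP in the gas phase. The blind forecast of 52.0 kcal/mol for the barrier in electronic energy above the minimum at the reactant end of the path at ωB97M-V/def2-TZVP//B3LYP-D3(BJ)/def2-SVP in the gas phase lies 29.4 kcal/mol under the calculated value.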